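`C=CCOC(=O)[CH:2]=[CH2:1].C[C:3](=[O:6])[O:4][OH:7]`
`C=CC(=O)OC[CH:11]=[CH2:5].C[C:3](=[O:6])[O:4][OH:7]`

Begin with the drawn structures, before trusting anything else. The substrate `C=CCOC(=O)C=C` holds two carbon-carbon double bonds. One, C2-C1, stands directly on the ester carbonyl carbon. The other, C11-C5, stands on a methylene carbon joined to the ester oxygen. Each ends in a methylene group: C1 and C5 are the outer carbons, C2 and C11 the inner ones. The peracid `C[C:3](=[O:6])[O:4][OH:7]` brings the O7-O4 bond, with H7 on O7 and the carbonyl oxygen O6 on C3.

Which double bond receives O7? That question is the fork. Path 2 goes to the bond on the carbonyl carbon: `C=CCOC(=O)[CH:2]=[CH2:1].C[C:3](=[O:6])[O:4][OH:7]>>C=CCOC(=O)[C@H:2]1[CH2:1][O:7]1.C[C:3]([OH:6])=[O:4]`. Path 1 goes to the bond of the allyl unit: `C=CC(=O)OC[CH:11]=[CH2:5].C[C:3](=[O:6])[O:4][OH:7]>>C=CC(=O)OC[C@@H:11]1[CH2:5][O:7]1.C[C:3]([OH:6])=[O:4]`. On path 2, C2-O7 and C1-O7 form and C2-C1 drops to a single bond. On path 1, C5-O7 and C11-O7 form and C5-C11 drops to a single bond. On both paths, O7-H7 and O7-O4 break and H7-O6 forms, while O4-C3 rises to a double bond and C3-O6 drops to a single bond.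

What could be said from this alone? The forecaster reasoned that the peracid would act as an electrophile. It reasoned that the barrier would be governed by how electron-rich the alkene was. The forecaster thought that the allyl double bond would be a mildly electron-rich partner, and it thought that the carbonyl would pull electron density out of the double bond of path 2. The forecaster expected that the geometric demands of the two paths would be similar. The forecaster expected that path 1 would reach its transition state at the lower energy, and it also guessed the width of the gap.

The level is ωB97M-V/def2-TZVP//B3LYP-D3(BJ)/def2-SVP in the gas phase and the energies are given in electronic energy, unless something else is named; a barrier is counted from the separated molecules. Concerning the order of the two barriers, the blind forecast that path 1 would have the lower barrier holds: the barrier in electronic energy above the separated molecules at ωB97M-V/def2-TZVP//B3LYP-D3(BJ)/def2-SVP in the gas phase on path 2, 28.1 kcal/mol, is higher than that on path 1, 24.8 kcal/mol. The blind forecast of 5.0 kcal/mol for the gap by which path 1 would lie below the other, both barriers taken in electronic energy above the separated molecules at ωB97M-V/def2-TZVP//B3LYP-D3(BJ)/def2-SVP in the gas phase, came out 1.7 kcal/mol too large, which counts as a hit. Path 1 is favoured over path 2, of the paths computed, and the barrier in electronic energy above the separated molecules at ωB97M-V/def2-TZVP//B3LYP-D3(BJ)/def2-SVP in the gas phase of path 2 lies 3.3 kcal/mol above that of path 1.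

What has to be known next is where each path stands at its saddle point. A convention comes first: the bond orders are of Wiberg's kind, in the IAO basis, at B3LYP-D3(BJ)/def2-SVP. On the position along the path, the transition state is early in both paths. Path 2 shows 2.15 Å for C2-O7 and 1.88 Å for C1-O7 and 1.57 Å for H7-O6 and 1.02 Å for O7-H7 and 1.85 Å for O7-O4 at the transition state of path 2. Path 1 shows 2.15 Å for C5-O7 and 1.94 Å for C11-O7 and 1.57 Å for H7-O6 and 1.02 Å for O7-H7 and 1.86 Å for O7-O4 at the transition state of path 1.

Where do these two sets of values part? The two paths are about the same in the H7-O6 distance, the O7-H7 distance, the O7-O4 distance, the mean share of their change in bond order that the several forming and breaking bonds have made and the synchronicity, all at the transition state. That leaves the new carbon-oxygen bonds, and there the labels need care. C1-O7 at the transition state of path 2, 1.88 Å, is shorter than C2-O7, 2.15 Å. C11-O7 at the transition state of path 1, 1.94 Å, is shorter than C5-O7, 2.15 Å. Keep the drawing in view here: C1 is an outer carbon and C11 an inner one.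

How does the cleavage of the oxygen-oxygen bond stand against those new bonds? O7-O4 and C1-O7 are about equally far along at the transition state of path 2. At the transition state of path 1, C5-O7 is less advanced than O7-O4.

And the proton? C2-O7 is further along than H7-O6 at the transition state of path 2, and at the transition state of path 1, C5-O7 is further along than H7-O6.

What of the two sides of the reaction as a whole? The reaction energy in electronic energy between the separate, relaxed molecules of the two sides at ωB97M-V/def2-TZVP//B3LYP-D3(BJ)/def2-SVP in the gas phase on path 1, -49.6 kcal/mol, is lower than that on path 2, -45.9 kcal/mol.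

One question remains, on the method behind the geometries themselves. The barrier in electronic energy above the separated molecules at B3LYP-D3(BJ)/def2-SVP in the gas phase on path 2, 15.2 kcal/mol, is higher than that on path 1, 11.8 kcal/mol.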